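`CO[B:9](OC)[CH2:4][C:8]#[CH:7].c1coc(C[CH:6]=[O:1])n1`

I start with what is drawn. Boron B9 carries two methoxy groups and the methylene carbon C4. C4 is joined to C8, and C8 is triple-bonded to the terminal carbon C7. On the other partner, C6 is the aldehyde carbon, double-bonded to O1. Its other neighbour is a methylene group that carries the oxazole ring.

I write the step down: `CO[B:9](OC)[CH2:4][C:8]#[CH:7].c1coc(C[CH:6]=[O:1])n1>>CO[B:9](OC)[O:1][C@H:6](Cc1ncco1)[CH:7]=[C:8]=[CH2:4]`.

The step drawn here, read from left to right, is a propargylboration of an aldehyde, in which the far end of the triple bond takes the carbonyl carbon over a ring of six.

I read the changes off that drawing. C7-C6 forms. B9-O1 forms. C4-B9 breaks. O1-C6 drops to a single bond, C7-C8 drops to a double bond, and C8-C4 rises to a double bond. In the drawn product, C7, C8 and C4 make an allene, and B9 carries three oxygens.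

What would one expect from these structures alone? The forecaster reasoned that all three drawn changes belong to one closed ring. The forecaster expected a single stage and no intermediate. The forecaster argued that boron would be electron-poor and, mistakenly, that the carbonyl oxygen would be the best donor present (the oxazole nitrogen is the stronger Lewis base). It expected the B9-O1 contact to tighten ahead of everything else. The forecaster thought this contact would polarise the carbonyl and draw C7 in to C6. It reasoned that C4-B9 would give way only as the triple bond slid over. The forecaster assumed that the two methoxy groups would dampen the acidity of boron, and it expected the bending of the alkyne to add to the cost. From those costs it guessed a height for the barrier. The forecaster expected a central transition state, with the forming and breaking bonds both partly advanced there.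

Now I turn to the calculation. Barriers are counted from the complex of the two partners; unless something else is named they are given in electronic energy, in the gas phase, at B3LYP-D3(BJ)/def2-SVP. By bond order is meant the Wiberg bond order in the IAO basis, by charge the IAO charge.

My eye goes to C7-C6, B9-O1 and C4-B9, and in the calculation at 1% of the stretch of the path in which the bonds change the electronic energy at B3LYP-D3(BJ)/def2-SVP in the gas phase is 3.2 kcal/mol above the complex of the two partners, with C7-C6 at 2.92 Å (bond order 0.03), B9-O1 at 2.21 Å (0.16), C4-B9 at 1.62 Å (0.89).

Where does the transition state lie? The transition state comes at 52% of the stretch of the path in which the bonds change. The blind forecast that the transition state would be central does not hold: judged by how far the bond changes have come at the transition state, 37% on average (under 40% early, over 60% late), the transition state is early; the per cent of the stretch says where it lies on the way, which is another measure.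

How high is that saddle point? I write down a 12.8 kcal/mol barrier in electronic energy above the complex of the two partners at ωB97M-V/def2-TZVP//B3LYP-D3(BJ)/def2-SVP in the gas phase. Next to it stands a 9.6 kcal/mol barrier in electronic energy above the complex of the two partners at B3LYP-D3(BJ)/def2-SVP in the gas phase. The blind forecast of 18.0 kcal/mol for the barrier in electronic energy above the complex of the two partners at B3LYP-D3(BJ)/def2-SVP in the gas phase came out 8.4 kcal/mol too high.

Do the bonds change together or one after the other? The blind forecast that the path would run in one stage holds: along the path the bonds change in one stage.

And the sequence? The forecast that B9-O1 would change before C4-B9 along the path holds: along the path B9-O1 changes before C4-B9. Bond by bond, B9-O1 is half changed at 43% of the stretch of the path in which the bonds change; C7-C6 is half changed at 63% of that stretch; C4-B9 is half changed at 68% of that stretch. At the transition state, C7-C6 is less advanced than B9-O1, and B9-O1 is further along than C4-B9 at the transition state.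

Back to C7-C6, B9-O1 and C4-B9: at 76% of the stretch of the path in which the bonds change the electronic energy at B3LYP-D3(BJ)/def2-SVP in the gas phase is 4.8 kcal/mol below the complex of the two partners, with C7-C6 at 1.74 Å (bond order 0.77), B9-O1 at 1.45 Å (0.91), C4-B9 at 1.98 Å (0.33).

At 76% of that stretch the path is not yet at its end: the energy there lies 35.4 kcal/mol above the minimum at the product end of the path. The calculation gives a -40.2 kcal/mol reaction energy in electronic energy between the minima at the two ends of the path at B3LYP-D3(BJ)/def2-SVP in the gas phase.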